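The question is how high the barrier is for the step that turns `[N-:9]=[N+:1]=[CH:8][C:6](=[O:3])[CH2:4]Cl` into `[N:9]#[N:1]` and `[O:3]=[C:6]=[CH:8][CH2:4]Cl`, and how that number depends on the way it is quoted. In the drawn reactant, C6 is a carbonyl carbon bearing O3. It stands between two groups: the chloromethyl group, whose carbon C4 carries the chlorine and two hydrogens, and the diazo carbon C8, which carries one hydrogen and is bonded to N1. N1 has the positive formal charge and N9 the negative one. Two bonds break, C8-N1 and C4-C6, and one forms, C4-C8, while C6-C8 rises to a double bond and N1-N9 to a triple bond. The chloromethyl group thus moves from C6 to C8, and N1 leaves with N9 as dinitrogen.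

The forecaster pictured the nitrogen loss and the migration as one motion that would pass through no free carbene. The forecaster reasoned that the loosening of the carbon-nitrogen bond would govern the barrier. The forecaster argued that delocalisation of the diazo charge into the carbonyl group would stabilise the reactant and raise the barrier. The forecaster judged that the chlorine would make the chloromethyl group a poorer migrating group than a plain methyl group, which would raise the barrier a little. For the overall energy change, the forecaster reasoned that the strong triple bond of dinitrogen and the stable ketene would outweigh the loss of a weak carbon-nitrogen bond and of some conjugation.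

Energies are given in electronic energy at ωB97M-V/def2-TZVP//B3LYP-D3(BJ)/def2-SVP in the gas phase, unless something else is named, and a barrier is counted from the reactant at its lowest located minimum. For this step the calculation gives a 38.0 kcal/mol barrier in electronic energy above the reactant at its lowest located minimum at ωB97M-V/def2-TZVP//B3LYP-D3(BJ)/def2-SVP in the gas phase. The blind forecast of 31.0 kcal/mol for the barrier in electronic energy above the reactant at its lowest located minimum at ωB97M-V/def2-TZVP//B3LYP-D3(BJ)/def2-SVP in the gas phase lies 7.0 kcal/mol under the calculated value.

The two sides of the equation are separated by a -34.3 kcal/mol reaction energy in electronic energy between the separate, relaxed molecules of the two sides at ωB97M-V/def2-TZVP//B3LYP-D3(BJ)/def2-SVP in the gas phase. The blind forecast of -36.0 kcal/mol for the reaction energy in electronic energy between the separate, relaxed molecules of the two sides at ωB97M-V/def2-TZVP//B3LYP-D3(BJ)/def2-SVP in the gas phase lies 1.7 kcal/mol under the calculated value and counts as a hit.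

From where is the barrier counted? The minimum at the end of the path is a starting point of its own, and from it the calculation has a 38.0 kcal/mol barrier in electronic energy above the minimum at the reactant end of the path at ωB97M-V/def2-TZVP//B3LYP-D3(BJ)/def2-SVP in the gas phase.

Now the level of theory. The barrier in electronic energy above the reactant at its lowest located minimum in the gas phase, always with the saddle point and the minima on both sides as optimised at B3LYP-D3(BJ)/def2-SVP, comes to 49.0 kcal/mol at B3LYP-D3(BJ)/def2-SVP, 45.7 kcal/mol at B3LYP-D3(BJ)/6-31G(d), 42.6 kcal/mol at B3LYP-D3(BJ)/def2-TZVP, 41.5 kcal/mol at M06-2X/6-311+G(d,p) and 38.0 kcal/mol at ωB97M-V/def2-TZVP. Keeping the functional, in electronic energy in the gas phase, the change from B3LYP-D3(BJ)/def2-SVP to B3LYP-D3(BJ)/6-31G(d)//B3LYP-D3(BJ)/def2-SVP lowers the barrier, counted from the reactant at its lowest located minimum, by 3.3 kcal/mol, and in electronic energy in the gas phase, the change from B3LYP-D3(BJ)/def2-SVP to B3LYP-D3(BJ)/def2-TZVP//B3LYP-D3(BJ)/def2-SVP lowers the barrier, counted from the reactant at its lowest located minimum, by 6.4 kcal/mol. With another functional and another basis set, in electronic energy in the gas phase, the change from B3LYP-D3(BJ)/def2-SVP to M06-2X/6-311+G(d,p)//B3LYP-D3(BJ)/def2-SVP lowers the barrier, counted from the reactant at its lowest located minimum, by 7.6 kcal/mol.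

Last comes the medium, with two continuum models for each of two solvents. Going from the gas phase to a conductor-like polarizable continuum model of acetonitrile at B3LYP-D3(BJ)/def2-SVP, in electronic energy, lowers the barrier, counted from the reactant at its lowest located minimum, by 2.5 kcal/mol, and going from the gas phase to the SMD (solvation model based on density) continuum model of acetonitrile at B3LYP-D3(BJ)/def2-SVP, in electronic energy, lowers the barrier, counted from the reactant at its lowest located minimum, by 1.9 kcal/mol. For the other solvent, going from the gas phase to a conductor-like polarizable continuum model of toluene at B3LYP-D3(BJ)/def2-SVP, in electronic energy, lowers the barrier, counted from the reactant at its lowest located minimum, by 1.3 kcal/mol, and going from the gas phase to the SMD (solvation model based on density) continuum model of toluene at B3LYP-D3(BJ)/def2-SVP, in electronic energy, moves the barrier, counted from the reactant at its lowest located minimum, by 0.0 kcal/mol, which counts as about the same.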